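`C[C@H:3]1[CH:9]=[C:8](c2cccc(C#N)c2)[CH2:2][C:5]1=[O:4]`

A methyl group sits on C3 of the ketone `C[C@H:3]1[CH:9]=[C:8](c2cccc(C#N)c2)[CH2:2][C:5]1=[O:4]`, and an aryl ring with a cyano group in the meta position sits on C8. C2 is a plain methylene, and the carbonyl carbon C5 stands between C2 and C3, with O4 on it. C8 and C9 share the double bond of the ring. As drawn, the step reads `C[C@H:3]1[CH:9]=[C:8](c2cccc(C#N)c2)[CH2:2][C:5]1=[O:4]>>C/[CH:3]=[CH:9]/[C:8](c1cccc(C#N)c1)=[CH2:2].[C-:5]#[O+:4]`.

As drawn, from left to right, this step is a cheletropic loss of carbon monoxide from a cyclic ketone to a diene.

C3-C5 and C2-C5 break, and C5 leaves with O4 as carbon monoxide, `[C-]#[O+]`. C9-C8 drops to a single bond, while C3-C9 and C8-C2 each rise to a double bond and C5-O4 rises to a triple bond. What remains is the diene `C=C(/C=C/C)c1cccc(C#N)c1`.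

The forecaster reasoned that both bonds to C5 would go in a single event with one transition state and no intermediate. The forecaster argued that the barrier should be set by two carbon-carbon bonds breaking at once. It reasoned that the aryl group on C8 and the methyl group on C3 should lower the barrier somewhat by stabilizing the diene. The forecaster reasoned that C3-C5 would lengthen first because C3 would retain more stabilization than the plain methylene C2. The transition state was expected near the middle of the path because bond breaking would dominate and the product would be only moderately favoured.

The path comes next. What follows is electronic energy at B3LYP-D3(BJ)/def2-SVP in the gas phase wherever nothing else is named, with each barrier counted from the minimum at the reactant end of the path. By bond order is meant the Wiberg bond order in the IAO basis.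

Attention goes to C3-C5 and C2-C5. 2% into the stretch of the path in which the bonds change, the electronic energy at B3LYP-D3(BJ)/def2-SVP in the gas phase stands at 19.9 kcal/mol above the minimum at the reactant end of the path; C3-C5 is 1.63 Å long (bond order 0.88), C2-C5 is 1.55 Å long (0.93).

Where does the transition state lie? The transition state lies at 54% of the stretch of the path in which the bonds change. As to its position, the blind forecast that the transition state would be central holds: the two breaking bonds have made 58% of their change in bond order at the transition state, on average: by that measure (under 40% early, over 60% late) it is central; where it lies on the way, in per cent of the stretch, is another measure.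

Do C3-C5 and C2-C5 change together or one after the other? C3-C5 is half changed at 46% of the stretch of the path in which the bonds change; C2-C5 is half changed at 52% of that stretch. In the matter of sequence, the blind forecast that C3-C5 would change before C2-C5 along the path has the numbers leaning in its favour: they put C3-C5 ahead, though not by enough on every measure for a firm call. The forecast that the path would run in one stage holds: along the path the bonds change in one stage.

The bonds at C5 are the place to look again. 54% into the stretch of the path in which the bonds change, the electronic energy at B3LYP-D3(BJ)/def2-SVP in the gas phase stands at 52.5 kcal/mol above the minimum at the reactant end of the path; C3-C5 is 2.18 Å long (bond order 0.36), C2-C5 is 2.05 Å long (0.45). The point at 54% of that stretch is not the path's end: its energy stands 23.7 kcal/mol above the minimum at the product end of the path. The step carries a reaction energy of 28.8 kcal/mol in electronic energy between the minima at the two ends of the path at B3LYP-D3(BJ)/def2-SVP in the gas phase. The forecast that the product would be moderately favoured does not hold in electronic energy at this level: the step is uphill.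

How high is the climb? The calculation arrives at a barrier in electronic energy above the minimum at the reactant end of the path at ωB97M-V/def2-TZVP//B3LYP-D3(BJ)/def2-SVP in the gas phase that comes to 54.4 kcal/mol. Beside it stands a barrier in electronic energy above the minimum at the reactant end of the path at B3LYP-D3(BJ)/def2-SVP in the gas phase that comes to 52.5 kcal/mol. The blind forecast of 44.0 kcal/mol for the barrier in electronic energy above the minimum at the reactant end of the path at B3LYP-D3(BJ)/def2-SVP in the gas phase was 8.5 kcal/mol too low. On the same geometries the more reliable ωB97M-V/def2-TZVP gives this step a reaction energy of +23.9 kcal/mol.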